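Start with the groups on and next to the reacting atoms, in the reaction as drawn: `C/[N:9]=[N+:2](\C)[N-:1]C(=O)C(F)(F)F.C/[CH:7]=[CH:6]\C>>C[N:9]1[N:2](C)[N:1](C(=O)C(F)(F)F)[C@@H:6](C)[C@H:7]1C`. The step drawn here, read from left to right, is a 1,3-dipolar cycloaddition of an azimine to an alkene.

What do you see on the azimine, `C/[N:9]=[N+:2](\C)[N-:1]C(=O)C(F)(F)F`? It is an open chain of three nitrogens. N9 carries a methyl group and is joined by a double bond to N2. N2 is the middle atom: it carries a methyl group of its own and the formal positive charge. N1, at the other end of the chain, carries the formal negative charge, and its one substituent is a trifluoroacetyl group, attached through the carbonyl carbon. The two ends of the chain therefore carry different groups: a methyl group on N9, an acyl group on N1.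

And the alkene, `C/[CH:7]=[CH:6]\C`? C7 and C6 are joined by a double bond, each of them bears one methyl group and one hydrogen, and the two methyl groups stand cis as drawn.

Which bonds change? Two new bonds join the molecules: N9-C7 forms, and N1-C6 forms in the same step. N9-N2 drops to a single bond, and C7-C6 drops to a single bond.

What comes out? The product, `C[N:9]1[N:2](C)[N:1](C(=O)C(F)(F)F)[C@@H:6](C)[C@H:7]1C`, holds a new five-membered ring of three nitrogens in a row and two carbons, and the formal charges are gone. C7 now bears N9, and C6 now bears N1, the nitrogen with the trifluoroacetyl group.

The transition state of this step has the exo shape.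

Barriers from the separated molecules, in electronic energy, in the gas phase, on geometries optimised at B3LYP-D3(BJ)/def2-SVP. From B3LYP-D3(BJ)/def2-SVP to B3LYP-D3(BJ)/def2-TZVP this step's barrier goes from 4.4 kcal/mol to 11.1 kcal/mol: by +6.7 kcal/mol. Its class, 162 steps computed alike, has a median of +6.4 kcal/mol for that change, with eight of ten from +4.5 kcal/mol to +7.8 kcal/mol: this step lies inside that span. For a next step of this class computed alike: add the class's median to the barrier at B3LYP-D3(BJ)/def2-SVP and allow for 1.9 kcal/mol: in eight of ten or more of these steps the sum lay that near the barrier at B3LYP-D3(BJ)/def2-TZVP. This step's own sum, 10.8 kcal/mol, misses its barrier at B3LYP-D3(BJ)/def2-TZVP by 0.3 kcal/mol: within the allowance; with nothing added the two barriers lie 6.7 kcal/mol apart; this step is itself among the 162 steps counted.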